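Follow the step `[CH2:7]=[N+:4]=[N-:2].CN(C)C(=O)[C:5]1=[CH:9]CCC1>>CN(C)C(=O)[C@:5]12CCC[C@H:9]1[CH2:7][N:4]=[N:2]2` along its path from the reactant end to the product end, and state how high its barrier stands and where its transition state lies.

C7, N4, N2, C5 and C9 form the ring of five atoms in which the bonds change. The step drawn here, read from left to right, is a 1,3-dipolar cycloaddition of a diazo compound to an alkene.

Three of these atoms belong to `[CH2:7]=[N+:4]=[N-:2]`. C7 is its methylene end, N4 is the central nitrogen with the formal positive charge, and N2 is the terminal nitrogen with the formal negative charge. The other partner, `CN(C)C(=O)[C:5]1=[CH:9]CCC1`, is a five-membered ring of carbon atoms with one double bond in it. C5 and C9 are the two ends of that double bond: C5 carries the dimethylamide group, and C9 carries one hydrogen.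

Each new bond joins one end of the chain of three atoms to one end of the double bond: C7 goes to C9, and N2 goes to C5. Two bonds form in this way, C7-C9 and N2-C5. C9-C5 drops to a single bond. C7-N4 drops to a single bond as well. N4-N2 is drawn double on both sides. The product, `CN(C)C(=O)[C@:5]12CCC[C@H:9]1[CH2:7][N:4]=[N:2]2`, holds two five-membered rings that share one bond, and its drawing keeps C7 as a methylene group between C9 and N4.

For the energies along the way, unless something else is named, barriers are counted from the complex of the two partners and given in electronic energy, in the gas phase, at B3LYP-D3(BJ)/def2-SVP. By bond order is meant the Wiberg bond order in the IAO basis. The distances to read are C7-C9 and N2-C5. 3% of the way along the stretch of the path in which the bonds change, the electronic energy at B3LYP-D3(BJ)/def2-SVP in the gas phase lies 9.7 kcal/mol above the complex of the two partners; C7-C9 measures 2.61 Å (bond order 0.07), N2-C5 measures 2.72 Å (0.04).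

Where does the transition state lie? 32% of the stretch of the path in which the bonds change lies before the transition state. How high is the barrier at that point? The calculation gives a barrier that comes to 16.7 kcal/mol above the complex of the two partners, in electronic energy at B3LYP-D3(BJ)/def2-SVP in the gas phase. Beside it stands a barrier that comes to 18.5 kcal/mol above the complex of the two partners, in electronic energy at ωB97M-V/def2-TZVP//B3LYP-D3(BJ)/def2-SVP in the gas phase. How far have the two forming bonds come there? The two forming bonds have made 29% of their change in bond order at the transition state, on average: by that measure (under 40% early, over 60% late) it is early; where it lies on the way, in per cent of the stretch, is another measure. The shape of this transition state is s-cis: the oxygen of the carbonyl group on C5 stands on the same side of its bond to C5 as the double bond C9-C5. The path has a single stage.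

The same two bonds, C7-C9 and N2-C5, are the ones to read again. 99% of the way along the stretch of the path in which the bonds change, the electronic energy at B3LYP-D3(BJ)/def2-SVP in the gas phase lies 23.6 kcal/mol below the complex of the two partners; C7-C9 measures 1.55 Å (bond order 0.98), N2-C5 measures 1.65 Å (0.86). From the point at 99% of that stretch the energy has 6.0 kcal/mol yet to fall to the minimum at the product end of the path. The step comes out with a reaction energy that comes to -29.6 kcal/mol between the minima at the two ends of the path, in electronic energy at B3LYP-D3(BJ)/def2-SVP in the gas phase.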